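`O[C@@H]1[C@H]2C=[CH:8][C@@H:5]1[O:1]2`

Four neighbours sit on C5 in the reaction `O[C@@H]1[C@H]2C=[CH:8][C@@H:5]1[O:1]2>>O[C@@H]1[C@@H](C=[CH2:8])[O+:1]=[C-:5]1`: H5, the ring oxygen O1, the alkene carbon C8 and a ring carbon that bears the hydroxyl group. A class means here the same pattern of bonds that form, break or change their order, between the same elements; its members are steps of two public data sets, computed anew. The reactant is a small bicyclic alcohol with two bridgehead carbons, C5 and an unlabelled methine carbon. Three bridges join them: O1 alone, the hydroxyl-bearing carbon alone, and the two-carbon alkene bridge that ends at C8. O1 and the hydroxyl-bearing carbon thus lie with the two bridgeheads in a four-membered ring, and each of them also closes a five-membered ring with the alkene bridge. C8 is a doubly bonded carbon with one hydrogen of its own, and its partner in the double bond is attached to the unlabelled bridgehead. O1 is a neutral ether oxygen bound to both bridgeheads. At C5, two bonds are affected: C5-H5 breaks and C5-C8 breaks. C8-H5 forms, so the former H5 now stands on C8. The carbon-carbon double bond at C8 is drawn on both sides of the arrow, and the hydroxyl-bearing carbon keeps its bonds. In the product, both five-membered rings are gone, and the unlabelled carbon carries a vinyl group with C8 as its methylene end. The four-membered ring remains, and within it C5-O1 rises to a double bond. O1 now bears a formal positive charge, and C5 bears a formal negative charge, with two bonded neighbours and no hydrogen. Geometries from B3LYP-D3(BJ)/def2-SVP; on them electronic energies in the gas phase, barriers from the minimum at the reactant end of the path. At B3LYP/def2-SVP this step's barrier is 73.0 kcal/mol, at B3LYP-D3(BJ)/def2-SVP 72.9 kcal/mol: a move by -0.1 kcal/mol. The class's own record, 223 steps computed alike: a median move of -0.3 kcal/mol, eight of ten from -0.6 kcal/mol to +0.2 kcal/mol: this step lies inside that span. A small median move, -0.3 kcal/mol: what counts on a next step of this class computed alike is the allowance, 0.5 kcal/mol around the barrier at B3LYP/def2-SVP with the median added: it held in eight of ten or more of these steps. For this step too the sum came within the allowance: 72.7 kcal/mol, 0.2 kcal/mol from its barrier at B3LYP-D3(BJ)/def2-SVP; taken as it is, the barrier at B3LYP/def2-SVP misses that at B3LYP-D3(BJ)/def2-SVP by 0.1 kcal/mol; this step is one of the 223 steps counted.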